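Both paths start from the same two molecules, the diazo compound `CC[CH:7]=[N+:1]=[N-:9]` and the alkyne `COC(OC)[C:8]#[CH:6]`. In the diazo compound the chain runs C7, N1, N9, with an ethyl group and a hydrogen on C7. In the alkyne, C6 carries a hydrogen and C8 carries the dimethoxymethyl group. Whichever way the two molecules line up, the ends of the chain, C7 and N9, each take one alkyne carbon, and a ring of five atoms closes from C7, N1, N9, C6 and C8. C7-N1 drops to a single bond in either product. C6-C8 starts as the triple bond of the alkyne and ends as a double bond in the ring. Two new bonds form in each case, and each path passes through one transition state, where the reacting atoms form a ring of five atoms.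

The split is a question of which carbon goes to which end. The substituted carbon at nitrogen path is drawn as `CC[CH:7]=[N+:1]=[N-:9].COC(OC)[C:8]#[CH:6]>>CC[C@@H:7]1[N:1]=[N:9][C:8](C(OC)OC)=[CH:6]1`: C7-C6 forms and N9-C8 forms, giving `CC[C@H:7]1[CH:6]=[C:8](C(OC)OC)[N:9]=[N:1]1`. In this ring the substituted carbon C8 is bonded to N9, and C6 stands between C8 and C7. The substituted carbon at carbon path is drawn as `CC[CH:7]=[N+:1]=[N-:9].COC(OC)[C:8]#[CH:6]>>CC[C@H:7]1[N:1]=[N:9][CH:6]=[C:8]1C(OC)OC`: C7-C8 forms and N9-C6 forms, giving `CC[C@H:7]1[N:1]=[N:9][CH:6]=[C:8]1C(OC)OC`. In this ring C8 is bonded to C7, the ethyl and dimethoxymethyl groups stand on neighbouring ring carbons, and C6 is bonded to N9. Note to self: write the atom pairs out each time, C6 with the hydrogen, C8 with the group. Reading the drawings tells me which bonds change and nothing on how high anything is.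

Bookkeeping for the bond talk below: bond orders are Wiberg bond orders in the IAO basis, at B3LYP-D3(BJ)/def2-SVP. Questions for each path: how long are the two new bonds at the transition state, and how far has each come by then? How high is each barrier? Do the two barriers separate? And what of the two reaction energies?

Start on the side where C8 meets N9, with C7 reaching for C6. The two new bonds show lengths of 2.24 Å for C7-C6 and 2.37 Å for N9-C8 at the transition state of the substituted carbon at nitrogen path. Bond order gives a second measure of the same structure: C7-C6 stands at 29% of its change in bond order, and N9-C8 stands at 20% of its change in bond order.

Now swap the carbons: C7 reaches for C8, the carbon with the dimethoxymethyl group, and N9 reaches for C6. The two new bonds show lengths of 2.28 Å for C7-C8 and 2.34 Å for N9-C6 at the transition state of the substituted carbon at carbon path. Again the bond orders: C7-C8 stands at 28% of its change in bond order, and N9-C6 stands at 22% of its change in bond order.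

Where do the two saddle points stand along their paths? The transition state is early in both paths.

On to the heights, with the convention written down once: unless something else is named, barriers are counted from the separated molecules and given in electronic energy, in the gas phase, at ωB97M-V/def2-TZVP//B3LYP-D3(BJ)/def2-SVP. How high is each barrier? The barrier in electronic energy above the separated molecules at ωB97M-V/def2-TZVP//B3LYP-D3(BJ)/def2-SVP in the gas phase on the substituted carbon at carbon path, 11.2 kcal/mol, and that on the substituted carbon at nitrogen path, 12.2 kcal/mol, are about the same. And the gap, written out? The barrier in electronic energy above the separated molecules at ωB97M-V/def2-TZVP//B3LYP-D3(BJ)/def2-SVP in the gas phase of the substituted carbon at nitrogen path and that of the substituted carbon at carbon path lie 1.0 kcal/mol apart, which counts as about the same. For the verdict line of these notes, the substituted carbon at carbon path and the substituted carbon at nitrogen path lie too close to name a winner.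

The two reaction energies are still open. The reaction energy in electronic energy between the separate, relaxed molecules of the two sides at ωB97M-V/def2-TZVP//B3LYP-D3(BJ)/def2-SVP in the gas phase on the substituted carbon at nitrogen path, -60.9 kcal/mol, is higher than that on the substituted carbon at carbon path, -62.5 kcal/mol.

A second pair of barriers for these notes: the barrier in electronic energy above the separated molecules at B3LYP-D3(BJ)/def2-SVP in the gas phase on the substituted carbon at nitrogen path, 8.9 kcal/mol, is higher than that on the substituted carbon at carbon path, 7.7 kcal/mol.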